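What has to happen to the bonds in `C[Si](C)(C)[C:8]#[N+:1][O-:5].C[C:7]1=[CH:3]C1>>C[Si](C)(C)[C:8]1=[N:1][O:5][C@@:7]2(C)C[C@@H:3]12`, and how far apart do the two reaction energies of this step lie?

Two bonds have to be made, C8-C3 and O5-C7, and the drawing breaks none. As drawn, from left to right, this step is a 1,3-dipolar cycloaddition of a nitrile oxide to an alkene. Start on the left with the nitrile oxide `C[Si](C)(C)[C:8]#[N+:1][O-:5]`. Its reacting chain runs C8, N1, O5: C8 carries a trimethylsilyl group and is triple-bonded to N1, which bears a formal positive charge, and O5 at the end bears a formal negative charge. The partner `C[C:7]1=[CH:3]C1` is methylcyclopropene, a ring of three carbons with a double bond between C7 and C3. C7 carries the methyl group and C3 a single hydrogen. On the right stands one molecule, `C[C@:7]12C[C@H:3]1[C:8]([Si](C)(C)C)=[N:1][O:5]2`, with two rings that share C3-C7: a new five-membered ring and the three-membered ring of the partner. C3-C7 drops to a single bond. C8-N1, triple on the left, is a double bond on the right. N1 and O5 carry no formal charge in the product. C7 and C3 are the two stereocentres of the product, each drawn with a defined configuration.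

Both reaction energies are differences between the separate, relaxed molecules of the two sides, product side less reactant side; everything here is at B3LYP-D3(BJ)/def2-SVP in the gas phase, the geometries and harmonic frequencies too; throughout this class two molecules become one; each species counts as an ideal gas at 1 atm, 298.15 K. The electronic reaction energy of this step, -53.6 kcal/mol, becomes -37.2 kcal/mol in free energy: the correction amounts to +16.4 kcal/mol. The entropy term alone comes to +14.0 kcal/mol: the product is one molecule where two moved and turned freely, and that motion is now vibration; the rest of the correction, +2.4 kcal/mol, is zero-point energy and thermal enthalpy. For the 22,021 computed steps of whatever class in which two molecules become one, the largest with 28 non-hydrogen atoms, around a median of +18.1 kcal/mol, four in five of the corrections lie from +16.1 kcal/mol to +19.7 kcal/mol; so a step of no known class is estimated by its electronic reaction energy plus 18.1 kcal/mol, with 2.0 kcal/mol as the margin. The margin is too narrow for some kinds of joining, though, whose correction is only about 15 kcal/mol. Within the class, over 1,539 counted steps, the correction has its median at +17.3 kcal/mol; +15.4 kcal/mol to +18.5 kcal/mol holds four of five; the step told here stands inside that range. The reaction energy in free energy of a further step of this class is estimated by its electronic reaction energy plus 17.3 kcal/mol, the margin being 1.9 kcal/mol, that range's farthest reach from its median; it is the correction's spread that the margin measures: how accurate the reaction energy is at this level is another matter. The coarser rule, worked on this step, gives -35.5 kcal/mol where the calculation has -37.2 kcal/mol: 1.7 kcal/mol apart, inside the coarser rule's margin of 2.0 kcal/mol. Worked with the class's median, -53.6 kcal/mol plus 17.3 kcal/mol comes to -36.3 kcal/mol, 0.9 kcal/mol from the computed -37.2 kcal/mol, inside the class's margin of 1.9 kcal/mol; of the two the class's rule lands nearer.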